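Read from the drawn structures, the case is this. In `c1ccc([CH:6]=[N+:1]=[N-:4])cc1` the carbon C6 bears a phenyl ring and a hydrogen and is joined to N1, which carries the formal positive charge; the terminal N4 carries the negative one. In `NC(=O)[CH:7]=[CH2:3]` the alkene carbon C7 bears the primary amide group, while C3 is an unsubstituted methylene end. The product `NC(=O)[C@@H:7]1[C@H:6](c2ccccc2)[N:1]=[N:4][CH2:3]1` is a five-membered ring in which the phenyl-bearing and the amide-bearing carbons are neighbours. Two new bonds are needed for that: C6-C7 forms between the two substituted carbons, and N4-C3 forms between the terminal nitrogen and the methylene end. Within the former partners, C6-N1 drops to a single bond and C7-C3 drops to a single bond, as the drawings show. At the saddle point the reacting atoms form a ring of five atoms, and the amide carbonyl group is s-trans to the reacting C7-C3 double bond.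

The saddle point and the minima on both sides were optimised at B3LYP-D3(BJ)/def2-SVP; the other levels considered are single points on those geometries. Two questions are then open. How far does the barrier of this step differ when another level is applied to these same structures? And how high is it in each case?

A convention has to come before any energy: the level is B3LYP-D3(BJ)/def2-SVP in the gas phase and the energies are given in electronic energy, unless something else is named; a barrier is counted from the separated molecules.

The shifts are taken in the order of the level names, starting with the one that lacks the dispersion term. For it the calculation finds that, in electronic energy in the gas phase, the change from B3LYP-D3(BJ)/def2-SVP to B3LYP/6-31G(d)//B3LYP-D3(BJ)/def2-SVP raises the barrier, counted from the separated molecules, by 8.9 kcal/mol. With the triple-zeta basis set, in electronic energy in the gas phase, the change from B3LYP-D3(BJ)/def2-SVP to B3LYP-D3(BJ)/def2-TZVP//B3LYP-D3(BJ)/def2-SVP raises the barrier, counted from the separated molecules, by 2.9 kcal/mol.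

What is shown is confined to these three levels and this one saddle point, and no ranking among them is offered. As for the heights themselves, the barrier in electronic energy above the separated molecules in the gas phase, always with the saddle point and the minima on both sides as optimised at B3LYP-D3(BJ)/def2-SVP, comes to 8.5 kcal/mol at B3LYP-D3(BJ)/def2-SVP, 17.4 kcal/mol at B3LYP/6-31G(d) and 11.4 kcal/mol at B3LYP-D3(BJ)/def2-TZVP.

The reaction energies are a separate matter. The geometry's own level yields a reaction energy of -30.0 kcal/mol in electronic energy between the separate, relaxed molecules of the two sides at B3LYP-D3(BJ)/def2-SVP in the gas phase. The first single point comes out with a reaction energy of -24.5 kcal/mol in electronic energy between the separate, relaxed molecules of the two sides at B3LYP/6-31G(d)//B3LYP-D3(BJ)/def2-SVP in the gas phase. The remaining single point has a reaction energy of -25.0 kcal/mol in electronic energy between the separate, relaxed molecules of the two sides at B3LYP-D3(BJ)/def2-TZVP//B3LYP-D3(BJ)/def2-SVP in the gas phase. Outside that comparison, ωB97M-V/def2-TZVP gives this step a barrier of 12.6 kcal/mol and a reaction energy of -36.3 kcal/mol on the same geometries.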